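Let us start at the board with the step as drawn: `C[CH:3]([CH3:1])[S@+:4](C)[CH-:5]c1ccc(F)cc1>>C[CH:3]=[CH2:1].C[S:4][CH2:5]c1ccc(F)cc1`. On the left, S4 carries the positive charge and three carbon groups: a methyl group, the isopropyl carbon C3 and the carbon C5. C5 carries the negative charge and a para-fluorophenyl ring. C1 is one of the two methyl groups on C3, and H1 is one of its hydrogens. On the right we find propene and a sulfide in which S4 keeps its methyl group and C5. Reading across, H1-C5 forms, H1-C1 breaks and C3-S4 breaks, while C1-C3 rises to a double bond.

The step drawn here, read from left to right, is an alpha',beta elimination of a free sulfonium ylide over five centres, the ylide carbon taking the beta hydrogen, giving an alkene and a sulfide.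

From these structures the forecaster reasoned that C5 would act as an internal base. The forecaster expected the transfer of H1 and the loss of the sulfur in one concerted motion. It thought that a base already in position should ease the climb. The forecaster reasoned that the fluorophenyl ring should make C5 a weaker base than a purely alkyl ylide and so raise the barrier. The forecaster argued that the ylide should go downhill to two neutral closed-shell molecules, on the mistaken tally that a strong carbon-hydrogen bond and a carbon-carbon pi bond would replace weak bonds to sulfur; in fact C3-S4 is the only bond to sulfur that breaks, and a carbon-hydrogen bond is lost as well.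

Now we need a yardstick before any number goes on the board. Unless something else is named, an energy here is an electronic energy at ωB97M-V/def2-TZVP on geometries from B3LYP-D3(BJ)/def2-SVP in the gas phase and a barrier is counted from the reactant at its lowest located minimum. For the climb to the saddle point, the calculation gives a barrier of 21.6 kcal/mol at ωB97M-V/def2-TZVP//B3LYP-D3(BJ)/def2-SVP in the gas phase, in electronic energy, above the reactant at its lowest located minimum. The blind forecast of 19.0 kcal/mol for the barrier in electronic energy above the reactant at its lowest located minimum at ωB97M-V/def2-TZVP//B3LYP-D3(BJ)/def2-SVP in the gas phase came out 2.6 kcal/mol too low.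

We can quote that same saddle point in other kinds of energy. The next kind on our board brings a barrier of 19.1 kcal/mol at ωB97M-V/def2-TZVP//B3LYP-D3(BJ)/def2-SVP in the gas phase, in electronic energy with zero-point energy, above the reactant at its lowest located minimum. Enthalpy comes next, with a barrier of 18.8 kcal/mol at ωB97M-V/def2-TZVP//B3LYP-D3(BJ)/def2-SVP in the gas phase, in enthalpy, above the reactant at its lowest located minimum. The free energy of activation is the gap in free energy between the reactant and the saddle point, the quantity that enters the rate of a step. Here we write down a barrier of 19.6 kcal/mol at ωB97M-V/def2-TZVP//B3LYP-D3(BJ)/def2-SVP in the gas phase, in free energy (harmonic, 1 atm), above the reactant at its lowest located minimum. Treating the low modes differently leaves us a barrier of 19.3 kcal/mol at ωB97M-V/def2-TZVP//B3LYP-D3(BJ)/def2-SVP in the gas phase, in free energy (low modes after Grimme, 1 atm), above the reactant at its lowest located minimum. Changing the standard state brings us to a barrier of 19.3 kcal/mol at ωB97M-V/def2-TZVP//B3LYP-D3(BJ)/def2-SVP in the gas phase, in free energy (low modes after Grimme, 1 M), above the reactant at its lowest located minimum.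

Now we keep the structures and change the method. With the saddle point and the minima on both sides kept as optimised at B3LYP-D3(BJ)/def2-SVP, the barrier in electronic energy above the reactant at its lowest located minimum in the gas phase comes to 11.4 kcal/mol at B3LYP-D3(BJ)/def2-SVP, 13.7 kcal/mol at PBE0-D3(BJ)/def2-SVP, 17.3 kcal/mol at ωB97X-D/6-311+G(d,p), 17.1 kcal/mol at ωB97X-D/def2-SVP and 21.6 kcal/mol at ωB97M-V/def2-TZVP. Going along the board, in electronic energy in the gas phase, the change from B3LYP-D3(BJ)/def2-SVP to PBE0-D3(BJ)/def2-SVP//B3LYP-D3(BJ)/def2-SVP raises the barrier, counted from the reactant at its lowest located minimum, by 2.3 kcal/mol. On the next line, in electronic energy in the gas phase, the change from B3LYP-D3(BJ)/def2-SVP to ωB97X-D/def2-SVP//B3LYP-D3(BJ)/def2-SVP raises the barrier, counted from the reactant at its lowest located minimum, by 5.7 kcal/mol. Finally, in electronic energy in the gas phase, the change from B3LYP-D3(BJ)/def2-SVP to ωB97X-D/6-311+G(d,p)//B3LYP-D3(BJ)/def2-SVP raises the barrier, counted from the reactant at its lowest located minimum, by 5.9 kcal/mol.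

Where does the step lead? The path ends on a -26.2 kcal/mol reaction energy at ωB97M-V/def2-TZVP//B3LYP-D3(BJ)/def2-SVP in the gas phase, in electronic energy, between the minima at the two ends of the path. We also have a -27.5 kcal/mol reaction energy at B3LYP-D3(BJ)/def2-SVP in the gas phase, in electronic energy, between the minima at the two ends of the path. Separation brings a -23.1 kcal/mol reaction energy at ωB97M-V/def2-TZVP//B3LYP-D3(BJ)/def2-SVP in the gas phase, in electronic energy, between the separate, relaxed molecules of the two sides. The blind forecast of -35.0 kcal/mol for the reaction energy in electronic energy between the separate, relaxed molecules of the two sides at ωB97M-V/def2-TZVP//B3LYP-D3(BJ)/def2-SVP in the gas phase came out 11.9 kcal/mol too low.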